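Start with the drawing. The methoxy case reads `CO/[CH:9]=[CH:5]/[CH:7]=[CH2:2].O=C1C=C(Br)C(=O)[CH:3]=[CH:4]1>>CO[C@H:9]1[CH:5]=[CH:7][CH2:2][C@@H:3]2C(=O)C(Br)=CC(=O)[C@H:4]12`. The bromo case has the same ring partner, `O=C1[CH:4]=[CH:3]C(=O)C(Br)=C1`, and its diene is `[CH2:2]=[CH:7]/[CH:5]=[CH:9]/Br` where the methoxy case has `[CH2:2]=[CH:7]/[CH:5]=[CH:9]/OC`. Call the two the methoxy member and the bromo member. The ring partner carries two carbonyl groups and a bromine, and C3 and C4 are the two carbons of its reacting double bond. C2 of the diene joins C3 and C9 joins C4, so two new bonds close a ring of six atoms. The one thing that differs is the group on C9, and it sits directly on an atom that takes one of those new bonds.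

From the structures one would expect the carbonyl groups and the ring bromine to pull density away from C3 and C4. The forecaster reasoned that electrons should flow from the diene into the ring partner. The forecaster reasoned that the methoxy oxygen would push density into the diene, but mistook C9 for the nucleophilic end, which with a donor on C9 is the far carbon, C2. With bromine on C9, the diene should barely be activated and might be slightly deactivated. The forecaster concluded that the methoxy member would have the lower barrier. A figure for the gap between the two was guessed as well.

Energies are given in electronic energy at ωB97M-V/def2-TZVP//B3LYP-D3(BJ)/def2-SVP in the gas phase, unless something else is named, and a barrier is counted from the separated molecules. The blind forecast that the methoxy member would have the lower barrier holds: the barrier in electronic energy above the separated molecules at ωB97M-V/def2-TZVP//B3LYP-D3(BJ)/def2-SVP in the gas phase for the methoxy member, 14.5 kcal/mol, is lower than that for the bromo member, 17.2 kcal/mol. On the size of the gap, the blind forecast of 4.0 kcal/mol for the gap by which the methoxy member would lie below the other, both barriers taken in electronic energy above the separated molecules at ωB97M-V/def2-TZVP//B3LYP-D3(BJ)/def2-SVP in the gas phase, came out 1.3 kcal/mol too large, which counts as a hit. In the calculation, the barrier in electronic energy above the separated molecules at ωB97M-V/def2-TZVP//B3LYP-D3(BJ)/def2-SVP in the gas phase of the bromo member lies 2.7 kcal/mol above that of the methoxy member.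

The bond to look at now is C9-C4, at the carbon that carries the changed group. C9-C4 at the transition state of the methoxy member, 2.41 Å, is longer than that bond at the transition state of the bromo member, 2.35 Å. For how far it has come, bond orders are Wiberg bond orders in the IAO basis, at B3LYP-D3(BJ)/def2-SVP. The share of its change in bond order that C9-C4 has made at the transition state of the methoxy member, 27%, and that at the transition state of the bromo member, 31%, are about the same. The other new bond is C2-C3, at the methylene end of the diene. C2-C3 at the transition state of the bromo member, 2.15 Å, is longer than that bond at the transition state of the methoxy member, 2.08 Å. The share of its change in bond order that C2-C3 has made at the transition state of the bromo member, 40%, is smaller than that at the transition state of the methoxy member, 46%.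

Now each member by itself. At the transition state of the methoxy member, C9-C4 is less advanced than C2-C3, and C2-C3 at the transition state of the methoxy member, 2.08 Å, is shorter than C9-C4, 2.41 Å. Turning to the bromo member, C2-C3 at the transition state of the bromo member, 2.15 Å, is shorter than C9-C4, 2.35 Å. The transition state is early in both members.

For the step as a whole, the reaction energy in electronic energy between the separate, relaxed molecules of the two sides at ωB97M-V/def2-TZVP//B3LYP-D3(BJ)/def2-SVP in the gas phase for the bromo member, -46.5 kcal/mol, is lower than that for the methoxy member, -40.1 kcal/mol. For comparison, the barrier in electronic energy above the separated molecules at B3LYP-D3(BJ)/def2-SVP in the gas phase for the bromo member, 10.0 kcal/mol, is higher than that for the methoxy member, 7.3 kcal/mol.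

Does the barrier go along with the C2-C3 distance at the transition state?

In this pair the lower barrier in electronic energy above the separated molecules at ωB97M-V/def2-TZVP//B3LYP-D3(BJ)/def2-SVP in the gas phase goes with the shorter C2-C3 distance at the transition state.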